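Which bonds have to be made and broken in this step, `CN1[CH2:9][C:4](c2ccc([N+](=O)[O-])cc2)=[C:8](C)[CH2:1]1>>Cn1[cH:9][c:4](-c2ccc([N+](=O)[O-])cc2)[c:8](C)[cH:1]1.[H][H]`?

The bond to make is H9-H1, and the bonds to break are H9-C9 and C1-H1. As drawn, from left to right, this step is a loss of dihydrogen from a five-membered ring (a 1,4-elimination across the ring).

Now the left side. The reactant, `C[C:8]1=[C:4](c2ccc([N+](=O)[O-])cc2)[CH2:9]N(C)[CH2:1]1`, is a dihydropyrrole: a ring of four carbons and one nitrogen, and that nitrogen carries a methyl group. Walking the ring from the nitrogen, we meet C9, C4, C8 and C1, and C1 is bonded to the nitrogen again. C9 and C1 are the methylene carbons on either side of the nitrogen. C9 carries H9 and a second hydrogen; C1 carries H1 and a second hydrogen. Between them, C4 and C8 are joined by the double bond of the ring. C4 bears a para-nitrophenyl group, and C8 bears a methyl group. The para-nitrophenyl group is a benzene ring with a nitro group opposite the point of attachment.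

The right side holds two molecules. One is `[H][H]`, dihydrogen, made of H9 and H1 alone. The other is `C[c:8]1[cH:1]n(C)[cH:9][c:4]1-c1ccc([N+](=O)[O-])cc1`, a pyrrole. In its drawing, C9 and C1 each carry a single hydrogen. Among the ring carbons, C9-C4 rises to a double bond, C8-C1 rises to a double bond, and C4-C8 drops to a single bond.

Each reaction energy is taken between the separate, relaxed molecules of the two sides; only the level of the energy changes: the geometries are those of B3LYP-D3(BJ)/def2-SVP; electronic energies in the gas phase are used throughout. This step's reaction energy reads 3.0 kcal/mol at B3LYP/def2-SVP and 5.0 kcal/mol at B3LYP-D3(BJ)/def2-SVP: the reaction energy shifts by +2.0 kcal/mol. For this class (210 counted steps), the same change of level shifts the reaction energy by +1.7 kcal/mol in the median, by +1.4 kcal/mol to +2.1 kcal/mol in eight of ten; this step, one of those counted, lies inside that span. For a further step of this class, the class's rule gives its reaction energy at B3LYP-D3(BJ)/def2-SVP as the one at B3LYP/def2-SVP plus 1.7 kcal/mol, with a margin of 0.4 kcal/mol, as far as that span reaches from the median; what the margin covers is the shift's spread among the counted steps, not the error of either level. For this step the rule yields 3.0 kcal/mol plus 1.7 kcal/mol, that is 4.7 kcal/mol; the value computed at B3LYP-D3(BJ)/def2-SVP is 5.0 kcal/mol, 0.3 kcal/mol away, inside the margin.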